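Let us begin with what we can read off the board: `CC[C:9]#[N+:4][CH2-:6].CC[C:2]#[C:8]C>>CC[C:9]1=[N:4][CH2:6][C:8](C)=[C:2]1CC`. C9 carries an ethyl group, C6 is a bare methylene end, C8 carries a methyl group, and C2 carries ethyl as well. That last group is the one we change. Its replacement is trifluoromethyl, which gives the alkyne `C[C:8]#[C:2]C(F)(F)F`, and everything else on the board stays as it is. Two bonds form, C9-C2 and C6-C8. The varied group therefore sits directly on an atom that takes a new bond, and its neighbour C8 takes the other one. Drawn out, the ethyl product `CCC1=NCC(C)=C1CC` holds a five-membered ring.

What might we make of this from the drawing alone? The forecaster reasoned that the addition would hang on how readily C6 could push electron density into the empty orbital of the alkyne. With alkyl groups on both ends of the alkyne, that orbital should lie high and the interaction should be weak. The forecaster argued that the trifluoromethyl group would pull that orbital down and polarize the triple bond. The forecaster concluded that the trifluoromethyl member would have the lower barrier and that electronic activation would settle the size of the gap.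

Unless something else is named, an energy here is an electronic energy at ωB97M-V/def2-TZVP on geometries from B3LYP-D3(BJ)/def2-SVP in the gas phase and a barrier is counted from the separated molecules. The blind forecast that the trifluoromethyl member would have the lower barrier holds: the barrier in electronic energy above the separated molecules at ωB97M-V/def2-TZVP//B3LYP-D3(BJ)/def2-SVP in the gas phase for the trifluoromethyl member, 3.0 kcal/mol, is lower than that for the ethyl member, 11.2 kcal/mol. On the size of the difference, the blind forecast of 4.0 kcal/mol for the gap by which the trifluoromethyl member would lie below the other, both barriers taken in electronic energy above the separated molecules at ωB97M-V/def2-TZVP//B3LYP-D3(BJ)/def2-SVP in the gas phase, came out 4.2 kcal/mol too small. With the group on C2 as the one change, the barrier in electronic energy above the separated molecules at ωB97M-V/def2-TZVP//B3LYP-D3(BJ)/def2-SVP in the gas phase of the ethyl member lies 8.2 kcal/mol above that of the trifluoromethyl member. We set the second pair of barriers beside it: the barrier in electronic energy above the separated molecules at B3LYP-D3(BJ)/def2-SVP in the gas phase for the trifluoromethyl member, -0.2 kcal/mol, is lower than that for the ethyl member, 8.7 kcal/mol.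

Now we go to the transition states and look at each member in turn. By bond order is meant the Wiberg bond order in the IAO basis, by charge the IAO charge, at B3LYP-D3(BJ)/def2-SVP. We take the two new bonds at the carbon holding the changed group and at its neighbour. At the transition state of the trifluoromethyl member, C6-C8 and C9-C2 are about equally far along. At the transition state of the ethyl member, C6-C8 and C9-C2 are about equally far along. The transition state is early in both members, and the two members are about the same in the share of its change in bond order that C9-C2 has made and the share of its change in bond order that C6-C8 has made, all at the transition state.

Let us look ahead briefly to where each path ends, in its ring: the reaction energy in electronic energy between the separate, relaxed molecules of the two sides at ωB97M-V/def2-TZVP//B3LYP-D3(BJ)/def2-SVP in the gas phase for the ethyl member, -94.0 kcal/mol, is higher than that for the trifluoromethyl member, -100.5 kcal/mol.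

Back at the transition states, we turn to the charges on the reacting carbons. We stay with the carbon that holds the changed group: the charge on C2 at the transition state of the trifluoromethyl member, -0.15 e, is more negative than that at the transition state of the ethyl member, -0.08 e. Then comes the methylene end: the charge on C6 at the transition state of the trifluoromethyl member, -0.28 e, is more negative than that at the transition state of the ethyl member, -0.25 e. That leaves the carbon holding the methyl group: the charge on C8 at the transition state of the trifluoromethyl member, -0.01 e, is more positive than that at the transition state of the ethyl member, -0.09 e.

Does the charge on C8 at the transition state go along with the barrier in this pair?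

In this pair the lower barrier in electronic energy above the separated molecules at ωB97M-V/def2-TZVP//B3LYP-D3(BJ)/def2-SVP in the gas phase goes with the less negative charge on C8 at the transition state.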